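Let us start with what the drawing shows. The reactant `NC(=O)[CH:8]1[O:4][O:3]1` has a three-membered ring made of C8, O4 and O3. C8 carries one hydrogen and, next to it, a carbamoyl group: a carbonyl carbon with its oxygen and an amino nitrogen. O3 and O4 are joined to each other and each is joined to C8.

In the product `N/C([O-])=[CH:8]\[O+:4]=[O:3]` the ring is gone. C8-O3 breaks, the two oxygens stay joined, and O4 remains on C8. As drawn, O4 now bears the positive formal charge and the oxygen of the former amide carbonyl, now singly bonded, bears the negative one, with a double bond between C8 and the neighbouring carbon and another between O3 and O4. So we go from a closed, uncharged drawing to an open chain with separated formal charges.

What would one say from the structures alone? The forecaster reasoned that the carbamoyl group should take up the negative character developing at C8 as the ring opens, and that this should bring the barrier down. The forecaster argued against this that a whole carbon-oxygen single bond would have to be given up, and that charge separation would get no help from a surrounding medium. On the position, the forecaster expected a late transition state, since the open conjugated arrangement should already be largely in place there. On the shape, the forecaster thought that one bond cleavage with one coupled electronic reorganisation should leave no room for a second event.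

Now we walk the path, and we need our conventions on the board. For the energies, energies are given in electronic energy at B3LYP-D3(BJ)/def2-SVP in the gas phase, unless something else is named, and a barrier is counted from the minimum at the reactant end of the path. For the bonding, bond orders are Wiberg bond orders in the IAO basis and charges are IAO charges.

We watch the ring bond from C8 to O3 at the start of the stretch. 2% into the stretch of the path in which the bonds change, the electronic energy at B3LYP-D3(BJ)/def2-SVP in the gas phase stands at 4.4 kcal/mol above the minimum at the reactant end of the path; C8-O3 is 1.46 Å long (bond order 0.91).

Next we move toward the middle and look at the same bond again. 47% into that stretch the energy stands at 27.8 kcal/mol; C8-O3 is 1.74 Å long (bond order 0.75).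

Where along this single coordinate is the bond midway through its change? In the calculation, C8-O3 reaches half of its change at 64% of the stretch of the path in which the bonds change.

And where is the top? On this path the transition state lies at 94% of that stretch. On that question of position, the blind forecast that the transition state would be late holds: judged by how far the bond changes have come, the transition state is late.

Then the course of the bond changes along the whole stretch. The forecast that the path would run in one stage holds: along the path the bonds change in one stage.

What is left is the height of the climb. The path itself has a 42.1 kcal/mol barrier in electronic energy above the minimum at the reactant end of the path at B3LYP-D3(BJ)/def2-SVP in the gas phase. A single-point energy on the same geometries yields a 46.5 kcal/mol barrier in electronic energy above the minimum at the reactant end of the path at ωB97M-V/def2-TZVP//B3LYP-D3(BJ)/def2-SVP in the gas phase. The blind forecast of 35.0 kcal/mol for the barrier in electronic energy above the minimum at the reactant end of the path at B3LYP-D3(BJ)/def2-SVP in the gas phase came out 7.1 kcal/mol too low.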